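`[H]/[N:6]=[C:1](\C)[CH2:9][CH:7](O)[CH2:4]C`

A hydroxyl group on C7, a methyl group on C4, and a methyl group with an imine nitrogen on C1: those are the groups at the reacting atoms of this step, `[H]/[N:6]=[C:1](\C)[CH2:9][CH:7](O)[CH2:4]C>>C/[CH:4]=[CH:7]/O.C[C:1]([NH2:6])=[CH2:9]`. By its class are meant the steps of two public data sets, computed anew, that share its pattern of bonds formed, broken and changed in order between the same elements.

The starting material is a single open chain with no ring in it. Reading along the chain from the imine end, C1 carries its methyl group and a double bond to N6, and N6 carries one hydrogen. C1 is joined to the methylene carbon C9. C9 is joined to C7, the carbon that holds the hydroxyl group and one hydrogen. C7 is joined to C4, the methylene carbon of an ethyl group, and H4 is one of the two hydrogens on C4. So the imine carbon and the alcohol carbon are one methylene apart, and the hydrogen that travels stands on the carbon next to the alcohol carbon.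

One molecule goes in and two come out. The chain is cut at C9-C7: that bond breaks. H4-C4 breaks and N6-H4 forms, and the hydrogen ends on the nitrogen. At the saddle point the reacting atoms N6, C1, C9, C7, C4 and H4 form a ring of six atoms. C7-C4 rises to a double bond, which gives an enol with the hydroxyl group on C7 and the methyl group on C4, drawn on opposite sides of that double bond. C1-C9 rises to a double bond and C1-N6 drops to a single bond, which gives an enamine: C1 keeps its methyl group and now bears an amino group, N6 with two hydrogens, and C9 is a terminal methylene.

The geometries come from B3LYP-D3(BJ)/def2-SVP; the barriers, electronic energies in the gas phase, count from the minimum at the reactant end of the path. 51.2 kcal/mol at B3LYP/def2-SVP, 50.3 kcal/mol at B3LYP-D3(BJ)/def2-SVP: this step's barrier moves by -0.9 kcal/mol between the two. Among the 41 steps of its class computed alike the median move is -0.8 kcal/mol; between -1.3 kcal/mol and -0.3 kcal/mol lie eight of ten: this step lies inside that span. What to allow for on a next step of this class computed alike: 0.5 kcal/mol around the barrier at B3LYP/def2-SVP with the class's median added, as in eight of ten or more of these steps. On this step itself 51.2 kcal/mol with the median added gives 50.4 kcal/mol, 0.1 kcal/mol from the 50.3 kcal/mol at B3LYP-D3(BJ)/def2-SVP: within that allowance; taken as it is, the barrier at B3LYP/def2-SVP misses that at B3LYP-D3(BJ)/def2-SVP by 0.9 kcal/mol; this step is one of the 41 steps counted.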